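`[CH:4]#[N+:7][CH2-:6].Fc1cccc([C:8]#[CH:5])c1>>Fc1cccc([C:8]2=[CH:5][CH:4]=[N:7][CH2:6]2)c1`

`[CH:4]#[N+:7][CH2-:6].COC(OC)[C:8]#[CH:5]>>COC(OC)[C:8]1=[CH:5][CH:4]=[N:7][CH2:6]1`

Each of the two reactions drawn here, read from left to right, is a 1,3-dipolar cycloaddition of a nitrile ylide to an alkyne.

In both the 3-fluorophenyl member and the dimethoxymethyl member, one partner is the same nitrile ylide: C4 is a terminal carbon bearing one hydrogen and triply bonded to the positively charged N7, and N7 also carries the methylene carbon C6, drawn with the negative charge. The other partner in each is a terminal alkyne, with C5 bearing the hydrogen and C8 bearing the substituent. The same two bonds form in both reactions: C4-C5 joins the terminal carbon of the ylide to that of the alkyne, and C6-C8 joins the methylene carbon to the substituted alkyne carbon. No bond is drawn as breaking. C5-C8, a triple bond in the alkyne, is drawn as a double bond in the product, and the carbon-nitrogen triple bond of the ylide is likewise drawn as a double bond. The one group that is changed stands directly on C8, a reacting atom. In the 3-fluorophenyl member it is a benzene ring joined to C8, with fluorine at the meta position. In the dimethoxymethyl member it is a single carbon bearing one hydrogen and two methoxy groups. Each product is a neutral ring of five atoms, closed through C8, C5, C4, N7 and C6, with C6 as its methylene carbon and the changed group on C8.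

For either member a barrier is the height above the separated molecules; the energies in both media rest on the geometries optimised in the gas phase; which barrier is the lower is said only for gaps over 1.0 kcal/mol; electronic energy and the level B3LYP-D3(BJ)/def2-SVP apply to every barrier here.

The barriers in the gas phase are 5.4 kcal/mol for the 3-fluorophenyl member and 3.5 kcal/mol for the dimethoxymethyl member; the dimethoxymethyl member's is the lower by 1.9 kcal/mol.

The 3-fluorophenyl member comes to a barrier of 7.3 kcal/mol in a conductor-like polarizable continuum model of acetonitrile, the dimethoxymethyl member to one of 6.3 kcal/mol; with 1.0 kcal/mol between the two, the barriers are too close to call.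

From the gas phase to the conductor-like model of acetonitrile the 3-fluorophenyl member's barrier moves by +1.9 kcal/mol and the dimethoxymethyl member's by +2.8 kcal/mol; the gap between the two, counted as the dimethoxymethyl member's barrier less the 3-fluorophenyl member's, changes from -1.9 kcal/mol to -1.0 kcal/mol, by 0.9 kcal/mol.

Among 242 counted pairs that 245 reactions of the class form, a gap moves by 0.4 kcal/mol in the median where a barrier moves by 1.8 kcal/mol (sizes alone), and by 0.8 kcal/mol or less in eight pairs of ten; taken over the 167 pairs whose gap is called in the gas phase: the same order in the conductor-like model of acetonitrile in 154, the other order in none, too close to call in 13; the class's count takes in this pair too.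

Turning to a further pair of the class, carry the gap over from the gas phase to the conductor-like model of acetonitrile unchanged and allow 0.8 kcal/mol, which covers eight cases of ten; a single barrier is another matter: its median move, 1.8 kcal/mol, is at least twice the gap's, 0.4 kcal/mol; these numbers leave aside how near the continuum model comes to the truth.

This pair's own move of the gap, 0.9 kcal/mol, lies beyond the 0.8 kcal/mol that covers eight cases of ten; the order of the two is called in the gas phase and too close to call in the conductor-like model of acetonitrile.

How often such an estimate holds was counted on some computed cases of the class; for further cases it may hold less often.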